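Consider the cleavage of a four-membered carbon ring into two alkenes: `N[C@H:6]1[CH2:7][C@@H:5](N)[CH2:2]1>>N[CH:6]=[CH2:2].N[CH:5]=[CH2:7]`. How high is the barrier of this step, and is its transition state early or late? The convention for the answer: what follows is electronic energy at B3LYP-D3/TZVP in the gas phase wherever nothing else is named, with each barrier counted from the reactant as the data set optimised it on its own. Bond orders and charges are ours, at B3LYP-D3(BJ)/def2-SVP on the geometries of the RGD1 data set; the energies are that set's own, at B3LYP-D3/TZVP; the set assigned the saddle point to this reaction with a trained classifier, and it reports no path followed from it at a DFT level.

What does the reactant look like? `N[C@H:6]1[CH2:7][C@@H:5](N)[CH2:2]1` is a ring of four carbon atoms. C6 and C5 each carry an amino group and sit opposite one another. C7 and C2 are the two methylene members between them, and each is bonded to both C6 and C5.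

What is on the product side? Two molecules of `C=CN`, each an amino-bearing carbon joined to a methylene carbon by a double bond. One holds C6 and C2, the other C5 and C7.

Which bonds change? C6-C7 breaks and C5-C2 breaks. These two lie opposite each other in the ring. C6-C2 rises to a double bond, and C5-C7 rises to a double bond. All four ring atoms take part, so the reacting atoms at the saddle point form a ring of four.

How stretched are the two breaking bonds at the saddle point? The calculation gives lengths of 2.17 Å for C6-C7 and 2.17 Å for C5-C2 at the transition state.

How much bonding is left in them? A word on terms: by bond order is meant the Wiberg bond order in the IAO basis, by charge the IAO charge, at B3LYP-D3(BJ)/def2-SVP on the data set's geometries. The calculation gives a bond order of 0.36 for C6-C7 at the transition state and a bond order of 0.36 for C5-C2.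

Has one of the two changed to a greater share than the other? On this point, C6-C7 and C5-C2 are about equally far along at the transition state, and the calculation gives a synchronicity of 1.00 at the transition state.

What of the two bonds that stay? For these the calculation gives a bond order of 1.16 for C6-C2 at the transition state and a bond order of 1.16 for C5-C7.

Where does the saddle point stand between the two sides? In shares of change, the two breaking bonds have made 63% of their change in bond order on average. By the calculation, this is a late transition state.

How do the two sides compare in energy? The calculation gives a 7.9 kcal/mol reaction energy in electronic energy at B3LYP-D3/TZVP in the gas phase (between the molecules of the two sides, each as the data set optimised it on its own).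

How high is the climb? The calculation gives a barrier in electronic energy at B3LYP-D3/TZVP in the gas phase (above the reactant as the data set optimised it on its own) that comes to 68.3 kcal/mol.

And the way back, from two alkenes to the ring? Here the calculation gives a reverse barrier of 60.5 kcal/mol in electronic energy at B3LYP-D3/TZVP in the gas phase (above the separate products, each as the data set optimised it on its own).

Answer: a barrier of 68.3 kcal/mol in electronic energy at B3LYP-D3/TZVP in the gas phase (above the reactant as the data set optimised it on its own); a late transition state.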